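`COc1ccc([C:8]2=[CH:2][CH:5]=[CH:3][CH2:1][S:6]2)cc1`

A para-methoxyphenyl group sits on C8, the ring carbon bonded to S6. C1, on the other side of S6, is a methylene carbon with two hydrogens and no substituent. The step as drawn is `COc1ccc([C:8]2=[CH:2][CH:5]=[CH:3][CH2:1][S:6]2)cc1>>COc1ccc([C:8](/[CH:2]=[CH:5]\[CH:3]=[CH2:1])=[S:6])cc1`. The ring of the reactant holds six atoms, five carbons and one sulfur, and its two drawn double bonds join C8 to C2 and C5 to C3. As drawn, from left to right, this step is a six-electron ring opening of a 2H-thiopyran, in which the bond from sulfur to the saturated ring carbon breaks, to an open-chain thiocarbonyl compound with a cis middle double bond. Reading the two structures atom by atom, S6-C1 breaks and S6-C8 rises to a double bond. C1-C3 and C5-C2 each rise to a double bond, while C3-C5 and C2-C8 each drop to a single bond.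

What should this exchange cost? The forecaster reasoned that a carbon-sulfur double bond should be weak next to the single bond and the carbon-carbon pi bonds traded for it. The open form should therefore lie above the cyclic form. The forecaster argued that the anisyl ring should conjugate with the new carbon-sulfur double bond. Donation from the para methoxy group should make the thiocarbonyl compound cheaper to form. The forecaster concluded that the opening should be clearly uphill, with aryl conjugation keeping it from costing still more. A long and polarizable sulfur-carbon bond should stretch readily. The cyclic transition state should keep electrons delocalized throughout. The forecaster judged that both features should hold the barrier down.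

Numbers come next, and for them unless something else is named, an energy here is an electronic energy at ωB97M-V/def2-TZVP on geometries from B3LYP-D3(BJ)/def2-SVP in the gas phase and a barrier is counted from the reactant at its lowest located minimum. The climb comes first, and the calculation gives a 33.2 kcal/mol barrier at ωB97M-V/def2-TZVP//B3LYP-D3(BJ)/def2-SVP in the gas phase, in electronic energy, above the reactant at its lowest located minimum. The blind forecast of 31.0 kcal/mol for the barrier in electronic energy above the reactant at its lowest located minimum at ωB97M-V/def2-TZVP//B3LYP-D3(BJ)/def2-SVP in the gas phase came out 2.2 kcal/mol too low. A second starting point is available, and with it the calculation has a 33.2 kcal/mol barrier at ωB97M-V/def2-TZVP//B3LYP-D3(BJ)/def2-SVP in the gas phase, in electronic energy, above the minimum at the reactant end of the path.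

The same structures can then be taken through other levels. Level after level on the same structures (the saddle point and the minima on both sides, from B3LYP-D3(BJ)/def2-SVP), the barrier in electronic energy above the reactant at its lowest located minimum in the gas phase reads 25.8 kcal/mol at B3LYP-D3(BJ)/def2-SVP, 31.6 kcal/mol at M06-2X/6-31G(d), 31.3 kcal/mol at PBE0-D3(BJ)/def2-TZVP, 31.0 kcal/mol at ωB97X-D/6-311+G(d,p) and 33.2 kcal/mol at ωB97M-V/def2-TZVP. Taken one at a time, in electronic energy in the gas phase, the change from B3LYP-D3(BJ)/def2-SVP to M06-2X/6-31G(d)//B3LYP-D3(BJ)/def2-SVP raises the barrier, counted from the reactant at its lowest located minimum, by 5.8 kcal/mol. Likewise, in electronic energy in the gas phase, the change from B3LYP-D3(BJ)/def2-SVP to PBE0-D3(BJ)/def2-TZVP//B3LYP-D3(BJ)/def2-SVP raises the barrier, counted from the reactant at its lowest located minimum, by 5.5 kcal/mol. In the same way, in electronic energy in the gas phase, the change from B3LYP-D3(BJ)/def2-SVP to ωB97X-D/6-311+G(d,p)//B3LYP-D3(BJ)/def2-SVP raises the barrier, counted from the reactant at its lowest located minimum, by 5.2 kcal/mol.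

Continuum solvent enters last: the barrier, counted from the reactant at its lowest located minimum, moves by 0.6 kcal/mol on the way from the gas phase into a conductor-like polarizable continuum model of acetonitrile, at B3LYP-D3(BJ)/def2-SVP, in electronic energy: the two values count as about the same, and the barrier, counted from the reactant at its lowest located minimum, moves by 0.2 kcal/mol on the way from the gas phase into the SMD (solvation model based on density) continuum model of acetonitrile, at B3LYP-D3(BJ)/def2-SVP, in electronic energy: the two values count as about the same. For the other medium, the barrier, counted from the reactant at its lowest located minimum, moves by 0.3 kcal/mol on the way from the gas phase into a conductor-like polarizable continuum model of toluene, at B3LYP-D3(BJ)/def2-SVP, in electronic energy: the two values count as about the same, and the barrier, counted from the reactant at its lowest located minimum, moves by 0.1 kcal/mol on the way from the gas phase into the SMD (solvation model based on density) continuum model of toluene, at B3LYP-D3(BJ)/def2-SVP, in electronic energy: the two values count as about the same.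

What remains is where the step leads. The opening has a reaction energy of 19.0 kcal/mol at ωB97M-V/def2-TZVP//B3LYP-D3(BJ)/def2-SVP in the gas phase, in electronic energy, between the reactant and the product, each at its lowest located minimum. The blind forecast of 12.0 kcal/mol for the reaction energy in electronic energy between the reactant and the product, each at its lowest located minimum at ωB97M-V/def2-TZVP//B3LYP-D3(BJ)/def2-SVP in the gas phase came out 7.0 kcal/mol too low. The path has a reaction energy of 25.1 kcal/mol at ωB97M-V/def2-TZVP//B3LYP-D3(BJ)/def2-SVP in the gas phase, in electronic energy, between the minima at the two ends of the path. The same path carries a reaction energy of 20.2 kcal/mol at B3LYP-D3(BJ)/def2-SVP in the gas phase, in electronic energy, between the minima at the two ends of the path.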